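`C=C/[CH:9]=[N+:1](/C)[O-:5].C1CC1[C:2]#[CH:4]>>C=C[C@H:9]1[N:1](C)[O:5][C:2](C2CC2)=[CH:4]1`

`CC(=O)/[CH:9]=[N+:1](/C)[O-:5].C1CC1[C:2]#[CH:4]>>CC(=O)[C@@H:9]1[N:1](C)[O:5][C:2](C2CC2)=[CH:4]1`

The two reactions drawn here belong to one class: read from left to right, each is a 1,3-dipolar cycloaddition of a nitrone to an alkyne.

What stays the same in the vinyl member and the acetyl member is the alkyne, ethynylcyclopropane, and the reacting frame of the nitrone. The alkyne has a terminal carbon, C4, bearing hydrogen, and an inner carbon, C2, bearing the cyclopropyl ring. In the nitrone, C9 bears one hydrogen and is doubly bonded to N1; N1 bears a methyl group and O5, with a formal positive charge on N1 and a formal negative charge on O5. In both reactions two bonds form: C9-C4 and O5-C2. C9-N1 drops to a single bond and C4-C2 drops to a double bond; the drawing shows no bond broken outright. The product in each case is a neutral five-membered ring running O5, N1, C9, C4, C2, with its double bond between C2 and C4, the cyclopropyl ring on C2 and the methyl group on N1. One group differs: on C9, an atom that gains a bond, the vinyl member carries a vinyl group and the acetyl member an acetyl group. Each group stands unchanged on C9 of the product, now a stereocentre.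

The numbers compared are electronic energies in the gas phase; gaps of 1.0 kcal/mol or less are left uncalled; for either member a barrier is the height above the separated molecules; the energies at both levels rest on the geometries optimised at B3LYP-D3(BJ)/def2-SVP. At B3LYP/def2-SVP the barrier is 18.5 kcal/mol for the vinyl member and 15.8 kcal/mol for the acetyl member; the acetyl member's is the lower by 2.7 kcal/mol. The barriers at B3LYP-D3(BJ)/def2-SVP are 11.4 kcal/mol for the vinyl member and 8.3 kcal/mol for the acetyl member; the acetyl member's is the lower by 3.1 kcal/mol. The change from B3LYP/def2-SVP to B3LYP-D3(BJ)/def2-SVP moves the vinyl member's barrier by -7.1 kcal/mol and the acetyl member's by -7.5 kcal/mol; the gap between the two, counted as the acetyl member's barrier less the vinyl member's, changes from -2.7 kcal/mol to -3.1 kcal/mol, by 0.4 kcal/mol. For the 334 pairs counted in this class, which 339 reactions make up, the median size of a barrier's move is 7.4 kcal/mol, that of a gap's move 0.6 kcal/mol; 1.1 kcal/mol or less is the move of eight gaps in ten; the order that is called at B3LYP/def2-SVP, in 221 pairs, stands at B3LYP-D3(BJ)/def2-SVP in 190, is turned round in 2 and is too close to call in 29; this pair is among those counted. Should a further pair of this class come up, the gap at B3LYP-D3(BJ)/def2-SVP is usually found within 1.1 kcal/mol of the gap at B3LYP/def2-SVP; a single barrier is another matter: its median move, 7.4 kcal/mol, is at least twice the gap's, 0.6 kcal/mol; the 1.1 kcal/mol comes from the spread of the gaps' moves and says nothing of the error of either level. For this pair the gap's move is 0.4 kcal/mol: within the 1.1 kcal/mol that covers eight cases of ten; and the order stands: the lower barrier is the acetyl member's at B3LYP/def2-SVP and at B3LYP-D3(BJ)/def2-SVP.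

How often such an estimate holds was counted on some computed cases of the class; for further cases it may hold less often.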